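I start with what is drawn. The nitrone `C=CC[N+:6](=[CH2:8])[O-:3]` has a bare methylene end, C8, double-bonded to N6. N6 carries an allyl group and the oxide oxygen O3. The partner `[CH2:2]=[CH:7]OC(C)=O` is a vinyl ester: C7 bears the acetoxy oxygen, C2 is the unsubstituted end. The product `C=CCN1C[C@@H](OC(C)=O)CO1` holds a saturated ring of five atoms.

I commit to the bond changes. C8-C7 forms. O3-C2 forms. C8-N6 drops to a single bond. C7-C2 drops to a single bond. The reacting atoms form a ring of five atoms at the saddle point, and its shape is endo.

Now the estimate made from the structures alone. The forecaster reasoned that trading two pi bonds for two sigma bonds should release a good deal of energy. It reasoned that the weak nitrogen-oxygen single bond in the ring, and the conjugation given up by the nitrone, should hold that release back somewhat. For the barrier, the forecaster thought the open methylene end and the terminal alkene should leave the approach easy. It reasoned that joining the oxygen to the unsubstituted carbon should be the costlier orientation electronically, and that this should add something to the climb.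

I need a convention for the energies: unless something else is named, an energy here is an electronic energy at ωB97M-V/def2-TZVP on geometries from B3LYP-D3(BJ)/def2-SVP in the gas phase, and a barrier is counted from the separated molecules. From the optimised structures I get a barrier in electronic energy above the separated molecules at ωB97M-V/def2-TZVP//B3LYP-D3(BJ)/def2-SVP in the gas phase that comes to 12.0 kcal/mol. Concerning the height of the saddle point, the blind forecast of 14.0 kcal/mol for the barrier in electronic energy above the separated molecules at ωB97M-V/def2-TZVP//B3LYP-D3(BJ)/def2-SVP in the gas phase lies 2.0 kcal/mol over the calculated value and counts as a hit. The product side comes next, with a reaction energy of -35.9 kcal/mol in electronic energy between the separate, relaxed molecules of the two sides at ωB97M-V/def2-TZVP//B3LYP-D3(BJ)/def2-SVP in the gas phase. The blind forecast of -32.0 kcal/mol for the reaction energy in electronic energy between the separate, relaxed molecules of the two sides at ωB97M-V/def2-TZVP//B3LYP-D3(BJ)/def2-SVP in the gas phase lies 3.9 kcal/mol over the calculated value.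

One saddle point, several barriers. I go through the kinds of energy. With the vibrational ground level included, going from electronic energy to electronic energy with zero-point energy at B3LYP-D3(BJ)/def2-SVP in the gas phase raises the barrier, counted from the separated molecules, by 1.7 kcal/mol. The enthalpy of activation is the enthalpy of the saddle point minus that of the starting molecules, thermal terms included. For this step, going from electronic energy to enthalpy at B3LYP-D3(BJ)/def2-SVP in the gas phase moves the barrier, counted from the separated molecules, by 0.9 kcal/mol, which counts as about the same. Next the free energy: going from electronic energy to free energy (harmonic, 1 atm) at B3LYP-D3(BJ)/def2-SVP in the gas phase raises the barrier, counted from the separated molecules, by 15.2 kcal/mol. With the other treatment of low modes, going from electronic energy to free energy (low modes after Grimme, 1 atm) at B3LYP-D3(BJ)/def2-SVP in the gas phase raises the barrier, counted from the separated molecules, by 15.8 kcal/mol. With the other standard state I arrive at a barrier in free energy (harmonic, 1 M) above the separated molecules at ωB97M-V/def2-TZVP//B3LYP-D3(BJ)/def2-SVP in the gas phase that comes to 25.3 kcal/mol.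

Then the level of theory, on fixed geometries: keeping the structures of the saddle point and of the minima on both sides as B3LYP-D3(BJ)/def2-SVP gave them, the barrier in electronic energy above the separated molecules in the gas phase is 6.6 kcal/mol at B3LYP-D3(BJ)/def2-SVP, 12.9 kcal/mol at M06-2X/def2-TZVP, 9.7 kcal/mol at PBE0-D3(BJ)/def2-TZVP and 12.0 kcal/mol at ωB97M-V/def2-TZVP.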